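A: Given `c1cc(OCC)cc(NC(/C(C#N)=C\[c:6]2ccc([c:3](OC)[cH:4]2)O)=O)c1.[CH3:9]>>C(Oc1cc(NC(=O)/C(C#N)=C\[C:6]2[C@H:4]([CH3:9])[C:3](=C(C=C2)O)OC)ccc1)C`, the forecaster thought that the ring would pay for the new bond at C4 with its aromatic stabilisation.

B: What does the drawing show around C4?

A: C4 carries one hydrogen and sits between C3, which bears the methoxy group, and C6, which bears the side chain with the alkene, the cyano group and the amide. The methyl radical brings C9. The change drawn is an attack of a small carbon radical at a carbon of a six-membered aromatic ring.

B: What did the forecaster make of that side chain?

A: It reasoned that attack at C4 would put unpaired spin on C6. The forecaster expected that spin to spread into the alkene and on toward the cyano and amide groups. It thought that part of this benefit should appear at the saddle point.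

B: And how high did it place the barrier?

A: The forecaster expected an enthalpic barrier below that of plain benzene. It reasoned that joining two species into one at the standard state would add a cost in translational and rotational entropy. The forecaster judged the free energy barrier from those two terms.

B: What about the forming bond?

A: The forecaster reasoned that the strong new bond would make the step exothermic. It expected an early transition state with a long C4-C9 distance.

B: Now the calculation. What stands behind its numbers?

A: The origin of both geometries and energies is OrbMol v2, a neural network potential. The measure is gas-phase free energy (low modes after Grimme, 1 atm and 298 K), from the separated molecules.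

B: What is the barrier, then?

A: The calculation gives a 15.7 kcal/mol barrier. The blind forecast of 16.0 kcal/mol for the barrier was 0.3 kcal/mol too high. The path started from one starting conformer.

B: And the balance of the whole step?

A: This step carries a reaction energy of -8.2 kcal/mol, between the separated, relaxed molecules of both sides.

B: What happens to the two ring bonds at C4?

A: The ring has C6-C4 measuring 1.41 Å at the path's start and C3-C4 at 1.37 Å at the path's start. Then come C6-C4 at 1.42 Å at the transition state and C3-C4 at 1.40 Å in the transition state. The third structure has C6-C4 measuring 1.50 Å at the product end of the path and C3-C4 at 1.49 Å at the path's end.

B: And the new bond itself?

A: The optimised structures give a C4-C9 distance of 1.55 Å at the path's product end and C4-C9 at 2.24 Å in the transition structure. The forecast of 2.30 Å for C4-C9 proved 0.06 Å too long. The potential approximates ωB97M-V/def2-TZVPD. The energy of the separated reactants was raised by four tenths of a kcal/mol, a shift fitted to DFT on related steps.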